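Exam question: for the step `C[C:2]#[CH:4].FC(F)O[BH:6]OC(F)F>>C/[CH:2]=[CH:4]/[B:6](OC(F)F)OC(F)F`, trace what happens from the drawn structures to the barrier.

Which of the two new bonds to the carbon chain is made ahead of the other, C4-B6 or C2-H6?

As drawn, from left to right, this step is a hydroboration of an alkyne by a free monomeric borane, boron and hydrogen adding to one side over four centres.

Partner A is `[CH:4]#[C:2]C`, which bears C2 and C4, and partner B is `FC(F)O[BH:6]OC(F)F`, which bears B6 and H6. In partner A, C2 and C4 are joined by a triple bond; C2 bears the methyl group and C4 bears a terminal hydrogen. In partner B, B6 bears H6 and two difluoromethoxy groups. In the product `C/[CH:2]=[CH:4]/[B:6](OC(F)F)OC(F)F`, boron stands on C4 and the former H6 stands on C2, with a double bond between these two carbons. So C4-B6 and C2-H6 form, and B6-H6 breaks: two bonds form and one breaks.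

How long are these three bonds at the transition state, and how far has each come? The optimised structure has 1.70 Å for C4-B6 and 1.75 Å for C2-H6 and 1.25 Å for B6-H6 at the transition state. Partner B starts with B6-H6 measuring 1.19 Å at the reactant end of the path. The path closes with C4-B6 measuring 1.55 Å at the product end of the path and C2-H6 measuring 1.09 Å.

To follow the progress of each bond, note that the bond orders are of Wiberg's kind, in the IAO basis and the charges are IAO charges, at B3LYP-D3(BJ)/def2-SVP. The transition state has C4-B6 with a bond order of 0.64 at the transition state, C2-H6 with a bond order of 0.16 and B6-H6 with a bond order of 0.73. In terms of progress, C4-B6 stands at 60% of its change in bond order, C2-H6 stands at 17% of its change in bond order and B6-H6 stands at 24% of its change in bond order. This settles the opening question: along the path C4-B6 changes before C2-H6, and along the path B6-H6 lags behind C4-B6. Where does the transition state lie between the two ends? On average the three forming and breaking bonds stand at 34% of their change in bond order at the transition state, and this is an early transition state. The path runs in one stage.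

Which partner gives electrons? Partner A has given up 0.31 e of charge at the transition state, and partner B has taken up 0.31 e of charge at the transition state. The frontier orbitals point the same way: the gap from the HOMO of partner A to the LUMO of partner B at B3LYP-D3(BJ)/def2-SVP, 7.0 eV, is smaller than the gap from the HOMO of partner B to the LUMO of partner A at B3LYP-D3(BJ)/def2-SVP, 10.9 eV.

What does it cost to bend each partner into shape? From here on, energies are given in electronic energy at B3LYP-D3(BJ)/def2-TZVP//B3LYP-D3(BJ)/def2-SVP in the gas phase and a barrier is counted from the separated molecules, unless something else is named. For the bending, the electronic distortion energy of partner A at B3LYP-D3(BJ)/def2-SVP in the gas phase, 9.4 kcal/mol, is smaller than that of partner B, 40.2 kcal/mol. Against that cost stands the attraction of the partners: the 9.4 kcal/mol of electronic energy to distort partner A, the 40.2 kcal/mol of electronic energy to distort partner B and the electronic interaction energy of -35.3 kcal/mol between them add up to the barrier of 14.3 kcal/mol in electronic energy above the separated molecules at B3LYP-D3(BJ)/def2-SVP in the gas phase.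

How high is the barrier? The calculation gives a barrier that comes to 20.4 kcal/mol above the separated molecules, in electronic energy at B3LYP-D3(BJ)/def2-TZVP//B3LYP-D3(BJ)/def2-SVP in the gas phase.

Where does the step end? The computed end point is a reaction energy of -48.9 kcal/mol between the separate, relaxed molecules of the two sides, in electronic energy at B3LYP-D3(BJ)/def2-TZVP//B3LYP-D3(BJ)/def2-SVP in the gas phase.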